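The question is how high the barrier of the step `C[O:8][C@H:3](C)[C:6](=O)[NH:2]N>>C[O:8][C:6](=O)[C@H:3](C)[NH:2]N` lies and what its transition state looks like.

The forecaster had the drawn structures, the list of bonds that change, the level and the medium, and it had no number of the calculation. Anyone can read the same drawing. In the reactant, C3 carries a methyl group and the methoxy oxygen O8. C6 is the carbonyl carbon, bonded to N2, and N2 carries a second nitrogen. In the product, O8 stands on the carbonyl carbon C6 and N2 stands on C3. The two carbons stay bonded to each other. C3-N2 forms and C6-O8 forms, while C3-O8 breaks and N2-C6 breaks, and the reacting atoms form a ring of four atoms at the transition state.

The forecaster pictured O8 and N2 trading places across the carbon-carbon bond through a bridged arrangement. It reasoned that such a swap would have no good orbital pathway. It argued that C3 would have to lose one substituent and gain another without ever becoming a free ion, and that the carbonyl at C6 would have to exchange nitrogen for oxygen. The forecaster judged that the lone pairs on O8 and N2 would help only a little, and that nothing in the structure would stabilize the bridge strongly. It concluded that the barrier should carry the whole cost of that bridge. The forecaster reasoned that the two ends should be close in energy, since the ester and the hydrazide carbonyl would offer comparable conjugation. It inferred that the transition state should be central, with forming and breaking bonds of roughly equal partial character. The forecaster expected a stretched C3-N2 in the bridge. It also expected N2-C6 to be slightly shorter than C3-N2, since that bond would start short and the carbonyl should keep some conjugation to the nitrogen.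

Now the calculation. The level is ωB97M-V/def2-TZVP//B3LYP-D3(BJ)/def2-SVP in the gas phase and the energies are given in electronic energy, unless something else is named; a barrier is counted from the minimum at the reactant end of the path. The calculation assigns the step a 92.0 kcal/mol barrier in electronic energy above the minimum at the reactant end of the path at ωB97M-V/def2-TZVP//B3LYP-D3(BJ)/def2-SVP in the gas phase. The blind forecast of 65.0 kcal/mol for the barrier in electronic energy above the minimum at the reactant end of the path at ωB97M-V/def2-TZVP//B3LYP-D3(BJ)/def2-SVP in the gas phase came out 27.0 kcal/mol too low.

The next question is the geometry of the bonds in question. The product has a C3-N2 distance of 1.48 Å at the product end of the path, and the optimised transition state has a C3-N2 distance of 2.28 Å at the transition state. The forecast of 2.05 Å for C3-N2 came out 0.23 Å too short. The reactant has an N2-C6 distance of 1.37 Å at the reactant end of the path, and the transition state has an N2-C6 distance of 1.49 Å at the transition state. The forecast of 1.95 Å for N2-C6 came out 0.46 Å too long.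

Two bonds remain to be read. The breaking one starts from a C3-O8 distance of 1.40 Å at the reactant end of the path and reaches a C3-O8 distance of 2.21 Å at the transition state. The forming one stands at a C6-O8 distance of 1.59 Å, and the product has a C6-O8 distance of 1.35 Å at the product end of the path.

Bond orders and charges carry the account on from the distances. Bond orders are Wiberg bond orders in the IAO basis and charges are IAO charges, at B3LYP-D3(BJ)/def2-SVP. Of the two forming bonds, the bond order of C3-N2 at the transition state, 0.23, is smaller than that of C6-O8, 0.61. Of the two breaking bonds, the bond order of N2-C6 at the transition state, 0.87, is larger than that of C3-O8, 0.25. The individual forming and breaking bonds are thus less equal in partial character than the forecaster expected. For the atoms, the reactant has a charge of 0.39 e on C6 at the reactant end of the path, and the transition state has a charge of 0.47 e on C6 at the transition state. On the oxygen, the reactant has a charge of -0.37 e on O8 at the reactant end of the path, and the transition state has a charge of -0.43 e on O8 at the transition state. On the nitrogen, the reactant has a charge of -0.24 e on N2 at the reactant end of the path, and the transition state has a charge of -0.28 e on N2 at the transition state.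

How far has each bond come? C3-N2 has made 23% of its change in bond order, and C6-O8 has made 56% of its change in bond order. C3-O8 has made 77% of its change in bond order, and N2-C6 has made 29% of its change in bond order. At the transition state, C3-O8 is further along than C6-O8. Along the path C6-O8 changes before C3-N2, and along the path N2-C6 lags behind C3-O8. Along the path the bonds change in one stage.

The remaining matter is the look of the transition state as a whole. The four forming and breaking bonds have made 46% of their change in bond order on average at the transition state. The blind forecast that the transition state would be central holds: this is a central transition state.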